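Start with the rings of `Fc1c(cccc1C(F)F)[C@H](Nc1nc(nc2c1cc1N3C[CH2:4][N:6]([CH2:2][C@@H]3CCOc1c2)[C:5](=[O:1])[c:3]1n(ncc1)C)C)C`, compound P: a quinazoline whose benzene side is fused to an oxazepine ring, and that oxazepine shares a carbon-nitrogen edge with a piperazine. The quinazoline also carries a methyl group and an amino nitrogen, and that nitrogen leads through a methyl-bearing carbon to a benzene ring with fluorine and difluoromethyl groups. The far piperazine nitrogen, N6, is bonded to C5, which holds O1 and the pyrazole carbon C3; a methyl group sits on the pyrazole nitrogen next to C3. Now `c1ccc2c([CH2:7][N:10]([C:11]([C@H](N3CCN(S(c4ccc(C(C)(C)C)cc4)(=O)=O)CC3)C)=[O:9])[CH2:8]2)c1`, compound Q: an isoindoline, with a benzene ring fused to the ring that holds N10 between C7 and C8. Here C11 holds O9 and a methine carbon, which bears a methyl group and a piperazine nitrogen. The other piperazine nitrogen carries a sulfonyl group, and that group leads to a benzene ring capped by a tert-butyl group.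

In each the step is a rotation around the bond from carbon to nitrogen of a tertiary amide. What the drawings share: the amide nitrogen sits in a ring, flanked by methylene carbons on both sides. The origin of both geometries and energies is OrbMol v2, which is a neural network potential. What differs: the nitrogen belongs to a piperazine in P and an isoindoline in Q, and the acyl carbon holds an aromatic ring carbon in P and an open-chain methine carbon in Q.

Now the motion, one drawing at a time. The side of O1 of compound P is held by C2 at the start and by C4 at the end. C5-N6 of compound P goes from 1.37 Å at the start to 1.44 Å in the transition structure and to 1.36 Å at the end. C5-C3 of compound P turns as well on the way. On to the other drawing. The side of O9 of compound Q is held by C7 at the start and by C8 at the end. At the start C11-N10 of compound Q is 1.36 Å, at the saddle point 1.43 Å, at the end 1.35 Å. OrbMol v2 imitates ωB97M-V in def2-TZVPD. Next come the energies.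

Barriers start from the starting form, as gas-phase electronic energy. The first computation shows a barrier of 11.8 kcal/mol for compound P. A single starting conformer stands behind each barrier. The end of compound P lies at 0.0 kcal/mol against the start, which counts as level. The second amide reaches a saddle point 18.2 kcal/mol above the start for compound Q. End minus start of compound Q comes to 0.1 kcal/mol, and the two count as level. The barrier of compound Q is 6.4 kcal/mol higher than that of compound P. Keep both drawings in view here. These are different molecules, so a gap in barrier need not come from the axis alone. Last note to self, on coverage. A single saddle point was found in each molecule, and others may exist.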